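`N#C[c:9]1[cH:1][cH:7]o[cH:3]1.CC(=O)/[CH:5]=[CH:4]/Cl>>CC(=O)[C@H:5]1[C@@H:3]2O[C@@H:7]([CH:1]=[C:9]2C#N)[C@@H:4]1Cl`

`CO[c:9]1[cH:1][cH:7]o[cH:3]1.CC(=O)/[CH:5]=[CH:4]/Cl>>CO[C:9]1=[CH:1][C@@H:7]2O[C@H:3]1[C@H:5](C(C)=O)[C@H:4]2Cl`

Each of the two reactions drawn here, read from left to right, is a Diels-Alder reaction.

One swap separates the two drawings: the cyano member carries a cyano group on C9 of the furan, and the methoxy member carries a methoxy group on that same atom. Everything else is identical. Each furan is a five-membered ring of C9, C1, C7, the ring oxygen and C3; it is the diene, and its ends, C3 and C7, are the two carbons bonded to the oxygen. The partner in both reactions is the same enone, with an acetyl group on C5, a chlorine on C4 and a double bond C4-C5. Two bonds form: C7-C4 and C3-C5. No bond breaks outright. In the furan ring, C9-C3 and C7-C1 each drop to a single bond and C1-C9 rises to a double bond; C4-C5 drops to a single bond. Note the position of the group: C9 gains no new bond itself, but it is directly bonded to C3, which gains one. Each product is bicyclic: a six-membered carbon ring of C3, C5, C4, C7, C1 and C9, with the oxygen bridging C3 and C7. The acetyl group stands on C5, the chlorine on C4, and the cyano or methoxy group on C9, at one end of the double bond C1-C9.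

Either member's barrier starts from the separated molecules; no lower barrier is named where the two lie within 1.0 kcal/mol; each structure is the one optimised at B3LYP-D3(BJ)/def2-SVP, whatever the level of its energy; every barrier below is an electronic energy in the gas phase.

At M06-2X/def2-TZVP one finds a barrier of 21.0 kcal/mol for the cyano member and of 14.2 kcal/mol for the methoxy member; the methoxy member's is the lower by 6.8 kcal/mol.

At ωB97M-V/def2-TZVP the calculation gives 20.5 kcal/mol for the cyano member and 13.9 kcal/mol for the methoxy member; the gap is 6.6 kcal/mol, and the lower barrier is the methoxy member's.

With the change of level the cyano member's barrier moves by -0.5 kcal/mol and the methoxy member's by -0.3 kcal/mol; the gap, the methoxy member's barrier less the cyano member's, goes from -6.8 kcal/mol to -6.6 kcal/mol: a move of 0.2 kcal/mol.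

Over 3,577 counted pairs, made of 3,821 reactions of this class, the median size of a barrier's move is 0.8 kcal/mol, that of a gap's move 0.2 kcal/mol; 0.3 kcal/mol or less is the move of eight gaps in ten; of the 1,957 pairs whose gap is called at M06-2X/def2-TZVP, the order at ωB97M-V/def2-TZVP is the same in 1,832, the reverse in none and too close to call in 125; the count takes in this pair too.

When a further pair of the class is taken up, what the gap is at M06-2X/def2-TZVP serves as the estimate at ωB97M-V/def2-TZVP, and eight of ten stay within 0.3 kcal/mol of that; against a gap's 0.2 kcal/mol, a barrier's own median move is 0.8 kcal/mol: twice as much or more; these numbers leave aside how near either level comes to the truth.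

The gap of this pair moves by 0.2 kcal/mol, which lies within the 0.3 kcal/mol that covers eight cases of ten; the methoxy member has the lower barrier at M06-2X/def2-TZVP and at ωB97M-V/def2-TZVP alike: the order holds.

How often such an estimate holds was counted on some computed cases of the class; for further cases it may hold less often.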